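`c1ccc([CH:9]=[N+:3]=[N-:4])cc1.COC[C:7]#[CH:6]>>COC[C:7]1=[CH:6][C@H:9](c2ccccc2)[N:3]=[N:4]1`

`CN(C)C(=O)[CH:9]=[N+:3]=[N-:4].COC[C:7]#[CH:6]>>COC[C:7]1=[CH:6][C@H:9](C(=O)N(C)C)[N:3]=[N:4]1`

Each of the two reactions drawn here, read from left to right, is a 1,3-dipolar cycloaddition of a diazo compound to an alkyne.

Same in both: the alkyne partner, a terminal alkyne whose C6 carries one hydrogen and whose C7 carries a methoxymethyl group, and the diazo unit, with C9 bonded to N3 and N3 bonded to the terminal N4. The formal charges of that unit stand on N3 (plus) and N4 (minus). Two bonds form in each reaction: C9-C6 and N4-C7. Nothing is drawn as breaking. C9-N3 drops to a single bond, and C6-C7 goes from triple to double. The one change is the group on C9, and C9 is itself a reacting atom, one end of the new C9-C6 bond. In the phenyl member C9 carries a phenyl ring. In the dimethylcarbamoyl member it carries a dimethylcarbamoyl group, attached through the carbonyl carbon, which also holds the oxygen and the dimethylamino nitrogen. Each product is a five-membered ring of C7, C6, C9, N3 and N4, with N3 and N4 joined by a double bond. C9 is a stereocentre in the ring, holding its hydrogen and the changed group, and C7 keeps the methoxymethyl group.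

A barrier means, for both members, the height above the separated molecules; gaps of 1.0 kcal/mol or less are left uncalled; the energies at both levels rest on the geometries optimised at B3LYP-D3(BJ)/def2-SVP; electronic energy and the gas phase apply to every barrier here.

At B3LYP-D3(BJ)/def2-SVP one finds a barrier of 11.2 kcal/mol for the phenyl member and of 14.0 kcal/mol for the dimethylcarbamoyl member, a gap of 2.8 kcal/mol with the phenyl member as the lower.

The phenyl member comes to a barrier of 13.3 kcal/mol at B3LYP-D3(BJ)/def2-TZVP, the dimethylcarbamoyl member to one of 16.8 kcal/mol: the two lie 3.5 kcal/mol apart, and the phenyl member has the lower barrier.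

Going from B3LYP-D3(BJ)/def2-SVP to B3LYP-D3(BJ)/def2-TZVP, the barrier of the phenyl member moves by +2.1 kcal/mol, that of the dimethylcarbamoyl member by +2.8 kcal/mol; the gap, the dimethylcarbamoyl member's barrier less the phenyl member's, goes from +2.8 kcal/mol to +3.5 kcal/mol: a move of 0.7 kcal/mol.

Among 407 counted pairs that 380 reactions of the class form, a barrier's move has a median size of 2.5 kcal/mol, a gap's move one of 0.4 kcal/mol, and eight of ten gaps move by no more than 1.0 kcal/mol; 282 of the pairs have a gap that is called at B3LYP-D3(BJ)/def2-SVP: at B3LYP-D3(BJ)/def2-TZVP the order is kept in 247 of these, turned round in 1 and too close to call in 34; this pair is among those counted.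

If a further pair of this class is in question, the gap at B3LYP-D3(BJ)/def2-TZVP is usually found within 1.0 kcal/mol of the gap at B3LYP-D3(BJ)/def2-SVP; a single barrier is another matter: its median move, 2.5 kcal/mol, is at least twice the gap's, 0.4 kcal/mol; what is counted is what the change of level does to a pair's gap, not the error of either level.

Worked on this pair: a move of 0.7 kcal/mol, within the allowance of 1.0 kcal/mol; and the order stands: the lower barrier is the phenyl member's at B3LYP-D3(BJ)/def2-SVP and at B3LYP-D3(BJ)/def2-TZVP.

How often such an estimate holds was counted on some computed cases of the class; for further cases it may hold less often.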